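In `C1COC(C[C:8]#[CH:3])O1.C[S:6][OH:2]>>C[S@:6]([C:8](CC1OCCO1)=[CH2:3])=[O:2]`, the groups at the reacting atoms of the left side belong to two separate molecules. In the alkyne `[CH:3]#[C:8]CC1OCCO1`, C3 is the terminal carbon of the triple bond and carries one hydrogen, and the inner carbon C8 carries a methylene group that links it to a ring of three carbons and two oxygens. In the sulfenic acid `C[S:6][OH:2]`, S6 carries a methyl group and is bonded to O2, and O2 carries H2. As drawn, from left to right, this step is a syn addition of a sulfenic acid to an alkyne over five centres, giving the vinyl sulfoxide. The right side is one molecule, the vinyl sulfoxide `[CH2:3]=[C:8](CC1OCCO1)[S@@:6](C)=[O:2]`. Two bonds are new there. C3-H2 forms at the terminal carbon, which now carries two hydrogens, and C8-S6 forms at the inner carbon. One bond is gone: O2-H2 breaks, and O2 carries no hydrogen on the right. C3-C8, drawn triple on the left, is drawn double on the right. The link between sulfur and oxygen, drawn single in the sulfenic acid, is drawn double in the sulfoxide. S6 is drawn with a defined configuration in the product. The drawing marks no geometry at the C3-C8 double bond, so the syn course stands in the name of the class and in no feature of the product's structure.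

The geometries, the harmonic frequencies and the energies all come from one level, B3LYP-D3(BJ)/def2-SVP in the gas phase; in this class two molecules become one; the two reaction energies told here are taken between the separate, relaxed molecules of the two sides, as the product side's energy less the reactant side's; free energies are for ideal gases at 298.15 K, each species at 1 atm. This step's reaction energy is -29.9 kcal/mol in electronic energy and -13.4 kcal/mol in free energy: a correction of +16.5 kcal/mol. The entropy term alone comes to +14.3 kcal/mol: the product is one molecule where two moved and turned freely, and that motion is now vibration; the remaining +2.2 kcal/mol of the correction comes from zero-point energy and thermal enthalpy. For the 22,021 computed steps of whatever class in which two molecules become one, the largest with 28 non-hydrogen atoms, the median correction is +18.1 kcal/mol, four in five from +16.1 kcal/mol to +19.7 kcal/mol; a step of an unknown class can go by this: add 18.1 kcal/mol to its electronic reaction energy, give or take 2.0 kcal/mol. The margin is too narrow for some kinds of joining, though, whose correction is only about 15 kcal/mol. Among 289 counted steps of this class the median correction is +15.2 kcal/mol; +14.0 kcal/mol to +16.5 kcal/mol holds four in five; this step's own correction lies at the upper end of that range. Knowing the class sharpens the estimate: add 15.2 kcal/mol to the electronic reaction energy of a further step to reach the one in free energy, margin 1.3 kcal/mol, as far as that range reaches from the median; the margins told here describe the correction's spread, not the reaction energy's accuracy. This step by the coarser rule: -11.8 kcal/mol, against -13.4 kcal/mol from the calculation, a gap of 1.6 kcal/mol, inside that rule's margin of 2.0 kcal/mol. The class's rule yields -29.9 kcal/mol plus 15.2 kcal/mol, that is -14.7 kcal/mol, and leaves 1.3 kcal/mol to the computed -13.4 kcal/mol: inside the class's margin of 1.3 kcal/mol; here the class's rule comes nearer.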